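The step as drawn is `Clc1cccc([C@H:3]2[CH:6]=[CH:9][O:1]2)c1>>Clc1cccc(/[CH:3]=[CH:6]/[CH:9]=[O:1])c1`. The reactant holds a ring of four atoms. C3 carries one hydrogen and a chlorophenyl group, with the chlorine meta to the point of attachment. C6 and C9 carry one hydrogen each, and O1 has nothing beyond its two ring bonds. As drawn, from left to right, this step is a four-electron ring opening of a 2H-oxete.

The bond changes can be read off the drawing: O1-C3 breaks, O1-C9 rises to a double bond, C6-C3 rises to a double bond, and C9-C6 drops to a single bond. A sceptic still has to ask what a barrier for this step is. How high is the saddle point? Is that height one number or several? And counted from where?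

Any height needs its terms: the level is ωB97M-V/def2-TZVP//B3LYP-D3(BJ)/def2-SVP in the gas phase and the energies are given in electronic energy, unless something else is named; a barrier is counted from the reactant at its lowest located minimum. Computed on those terms, the step has a barrier in electronic energy above the reactant at its lowest located minimum at ωB97M-V/def2-TZVP//B3LYP-D3(BJ)/def2-SVP in the gas phase that comes to 21.3 kcal/mol.

That is a bare electronic figure, so what happens once vibrations enter? With the zero-point term included, the step shows a barrier in electronic energy with zero-point energy above the reactant at its lowest located minimum at ωB97M-V/def2-TZVP//B3LYP-D3(BJ)/def2-SVP in the gas phase that comes to 20.1 kcal/mol. Going from electronic energy to electronic energy with zero-point energy at B3LYP-D3(BJ)/def2-SVP in the gas phase lowers the barrier, counted from the reactant at its lowest located minimum, by 1.2 kcal/mol. The next question concerns heat content, and here the step has a barrier in enthalpy above the reactant at its lowest located minimum at ωB97M-V/def2-TZVP//B3LYP-D3(BJ)/def2-SVP in the gas phase that comes to 20.0 kcal/mol. Going from electronic energy to enthalpy at B3LYP-D3(BJ)/def2-SVP in the gas phase lowers the barrier, counted from the reactant at its lowest located minimum, by 1.3 kcal/mol.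

The free energy of activation is the gap in Gibbs energy between the saddle point and the reactant, the quantity that enters a rate. For this step the calculation arrives at a barrier in free energy (harmonic, 1 atm) above the reactant at its lowest located minimum at ωB97M-V/def2-TZVP//B3LYP-D3(BJ)/def2-SVP in the gas phase that comes to 20.6 kcal/mol. Going from electronic energy to free energy (harmonic, 1 atm) at B3LYP-D3(BJ)/def2-SVP in the gas phase moves the barrier, counted from the reactant at its lowest located minimum, by 0.7 kcal/mol, which counts as about the same. Does the handling of the low modes matter? Treated the Grimme way, they yield a barrier in free energy (low modes after Grimme, 1 atm) above the reactant at its lowest located minimum at ωB97M-V/def2-TZVP//B3LYP-D3(BJ)/def2-SVP in the gas phase that comes to 20.3 kcal/mol. The standard state remains to be checked. Changing it gives a barrier in free energy (harmonic, 1 M) above the reactant at its lowest located minimum at ωB97M-V/def2-TZVP//B3LYP-D3(BJ)/def2-SVP in the gas phase that comes to 20.6 kcal/mol, and the Grimme treatment gives a barrier in free energy (low modes after Grimme, 1 M) above the reactant at its lowest located minimum at ωB97M-V/def2-TZVP//B3LYP-D3(BJ)/def2-SVP in the gas phase that comes to 20.3 kcal/mol.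

Now the zero itself has to be examined. The path has a minimum at its own reactant end, a starting point in its own right, and from there the count yields a barrier in electronic energy above the minimum at the reactant end of the path at ωB97M-V/def2-TZVP//B3LYP-D3(BJ)/def2-SVP in the gas phase that comes to 21.3 kcal/mol.

Where does the step lead? It has a reaction energy of -26.7 kcal/mol in electronic energy between the minima at the two ends of the path at ωB97M-V/def2-TZVP//B3LYP-D3(BJ)/def2-SVP in the gas phase. It shows a reaction energy of -32.9 kcal/mol in electronic energy between the minima at the two ends of the path at B3LYP-D3(BJ)/def2-SVP in the gas phase.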